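What does it cost the radical carbon of this aromatic ring to bond to the terminal carbon of the allyl group on the neighbouring nitrogen?

The step as drawn is `[c:4]1cc(cc(c1N(C[CH:5]=[CH2:8])C(=O)C)[N+](=O)[O-])C[C@H]1C(=NC(=NC1)N)N>>[CH2:8]1[c:4]2cc(C[C@H]3C(=NC(N)=NC3)N)cc([N+]([O-])=O)c2N(C(C)=O)C[CH:5]1`

In kind, the step is a six-membered ring closure by an aryl radical on an allyl group.

Which bonds change? C8-C4 forms, a new bond between the ring carbon C4 and the terminal carbon C8. C8-C5, the double bond of the allyl group, becomes a single bond. The unpaired electron stands on C4 in the reactant and on C5 in the product.

What stands around the reacting atoms? C4 is bonded to the ring carbon that bears the nitrogen, and the other neighbour of that ring carbon bears the nitro group. The nitrogen carries an acetyl group and the methylene that links it to C5. C8 has two hydrogens and C5 has one.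

How close do the two carbons stand in the transition state, and what has become of the double bond? The allyl group of the reactant shows a C8-C5 distance of 1.32 Å at the reactant end of the path. Between the reacting carbons the computation returns C8-C4 of length 2.33 Å at the transition state, with C8-C5 measuring 1.35 Å in the transition structure. The new ring carries C8-C4 at 1.51 Å at the path's end and a C8-C5 distance of 1.49 Å at the path's end.

How high is the climb, and where does the step finish? For the energies, numbers mean gas-phase electronic energy, counted from the reactant-side minimum. A neural network potential named OrbMol v2 yielded the energies and geometries. Closing the ring takes a 5.3 kcal/mol barrier. Overall, this step has a -38.8 kcal/mol reaction energy from one end of the path to the other. A single initial conformer lies behind the barrier. The potential imitates ωB97M-V/def2-TZVPD.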